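`C[C:4]1=[C:5](F)[CH2:6][C:1](=O)[O:2][CH2:9]1>>C[C:4]([C:5](F)=[CH2:6])=[CH2:9].O=[C:1]=[O:2]`

`C[C:4]1=[C:5](C(F)(F)F)[CH2:6][C:1](=O)[O:2][CH2:9]1>>C[C:4]([C:5](C(F)(F)F)=[CH2:6])=[CH2:9].O=[C:1]=[O:2]`

Each of the two reactions drawn here, read from left to right, is a retro-hetero-Diels-Alder loss of carbon dioxide from a 3,6-dihydro-2-pyranone to a diene.

The single change between the two structures is the group on C5: a fluorine atom in the fluoro member, and in the trifluoromethyl member a trifluoromethyl group attached through its carbon. The rest of the two drawings is identical. Each reactant is a six-membered cyclic ester, with the ring atoms running C1, O2, C9, C4, C5, C6. C1 is the carbonyl carbon, bonded to its exocyclic oxygen and to the ring oxygen O2; C6 and C9 are methylene carbons; C4 carries a methyl group and is joined to C5 by the ring's carbon-carbon double bond. In both reactions two ring bonds break, C6-C1 and C9-O2, and no new bond forms between separate atoms. C6-C5 rises to a double bond, C4-C9 rises to a double bond, C5-C4 drops to a single bond, and O2-C1 rises to a double bond. C5 is an end of neither breaking bond; it is bonded directly to C6, one end of C6-C1. The bond from C5 to the varied group stays intact. The products are carbon dioxide, built from C1, O2 and the carbonyl oxygen, and a conjugated diene with methylene ends at C6 and C9, the methyl group on C4 and the varied group on C5.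

Both levels are asked on one set of geometries, optimised at B3LYP-D3(BJ)/def2-SVP; both members' barriers are counted from the reactant at its lowest located minimum; the kind of energy and the medium stay the same throughout: electronic energy, in the gas phase; two barriers that lie 1.0 kcal/mol or less apart count as too close to call.

For the fluoro member the barrier at B3LYP-D3(BJ)/def2-SVP is 38.5 kcal/mol, for the trifluoromethyl member it is 43.9 kcal/mol, a gap of 5.4 kcal/mol with the fluoro member as the lower.

At B3LYP-D3(BJ)/def2-TZVP, the fluoro member has a barrier of 35.8 kcal/mol and the trifluoromethyl member one of 41.5 kcal/mol; the fluoro member's is the lower by 5.7 kcal/mol.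

Set against B3LYP-D3(BJ)/def2-SVP, B3LYP-D3(BJ)/def2-TZVP moves the fluoro member's barrier by -2.7 kcal/mol and the trifluoromethyl member's by -2.4 kcal/mol; the gap, the trifluoromethyl member's barrier less the fluoro member's, goes from +5.4 kcal/mol to +5.7 kcal/mol: a move of 0.3 kcal/mol.

Taking the counted pairs of the class together, 387 pairs of 306 reactions, the median size of a barrier's move is 3.0 kcal/mol, that of a gap's move 0.4 kcal/mol; 0.8 kcal/mol or less holds for eight of ten gaps; counted over the 267 pairs whose gap is called at B3LYP-D3(BJ)/def2-SVP: the same order at B3LYP-D3(BJ)/def2-TZVP in 244, the other order in none, too close to call in 23; this pair is among those counted.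

Turning to a further pair of the class, take the gap at B3LYP-D3(BJ)/def2-SVP as the estimate of the gap at B3LYP-D3(BJ)/def2-TZVP, usually to within 0.8 kcal/mol; the barriers themselves move at least twice as far: 3.0 kcal/mol in the median against 0.4 kcal/mol; what is counted is how the change of level carries through a pair, not the error of either level.

Worked on this pair: a move of 0.3 kcal/mol, within the 0.8 kcal/mol that eight of ten keep; and the order stands: the lower barrier is the fluoro member's at B3LYP-D3(BJ)/def2-SVP and at B3LYP-D3(BJ)/def2-TZVP.

How often such an estimate holds was counted on some computed cases of the class; for further cases it may hold less often.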